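Let us stand at the board where the forecaster stood. It could see the structures, the bonds that change, the level, the medium and what was asked, and it could see no number of the calculation. So we draw what it had in front of it: `COC(=O)c1ccc(N2[CH2:3][CH:9]=[CH:7][CH2:4]2)cc1>>COC(=O)c1ccc(-n2[cH:3][cH:9][cH:7][cH:4]2)cc1.[H][H]`. As drawn, from left to right, this step is a loss of dihydrogen from a five-membered ring (a 1,4-elimination across the ring).

Let us read the drawing slowly. Nitrogen carries the aryl ring with its ester group, and inside the ring nitrogen is bonded to C3 and to C4. C9 and C7 stand between those two carbons, joined by the ring double bond. H3 sits on C3 and H4 sits on C4, across the ring from each other. H3-C3 and C4-H4 break, and H3-H4 forms.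

The forecaster reasoned that two strong carbon-hydrogen bonds must be partly broken with only a weak, still-forming link between the hydrogens to compensate. The forecaster inferred its barrier from that imbalance. At the transition state both carbon-hydrogen bonds should be stretched but unbroken, and the link between the hydrogens should still be well beyond its final length. The forecaster reasoned that the stabilization of the ring would arrive late and that the reorganization of the bonds would already be heavy. The forecaster concluded that the transition state would be central.

Now we turn to the calculation. Energies are given in enthalpy at ωB97M-V/def2-TZVP//B3LYP-D3(BJ)/def2-SVP in the gas phase and a barrier is counted from the reactant at its lowest located minimum, unless something else is named. For the two sides of the equation we have a 6.7 kcal/mol reaction energy in enthalpy between the separate, relaxed molecules of the two sides at ωB97M-V/def2-TZVP//B3LYP-D3(BJ)/def2-SVP in the gas phase. Between them lies a saddle point with a single imaginary frequency of 1684i cm-1, and the path has a single stage. The climb to it comes out as a 51.7 kcal/mol barrier in enthalpy above the reactant at its lowest located minimum at ωB97M-V/def2-TZVP//B3LYP-D3(BJ)/def2-SVP in the gas phase. The blind forecast of 42.0 kcal/mol for the barrier in enthalpy above the reactant at its lowest located minimum at ωB97M-V/def2-TZVP//B3LYP-D3(BJ)/def2-SVP in the gas phase turned out 9.7 kcal/mol too low.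

Next we write the distances on the board, beginning on the carbon side with H3-C3 at 1.11 Å at the reactant end of the path and C4-H4 at 1.11 Å. The optimised saddle point has H3-C3 at 1.50 Å at the transition state and C4-H4 at 1.50 Å. The forecast of 1.50 Å for C4-H4 turned out exactly right, which counts as a hit. The new bond closes the path with H3-H4 at 0.76 Å at the product end of the path, and the saddle point has H3-H4 at 1.11 Å at the transition state. The forecast of 1.02 Å for H3-H4 turned out 0.09 Å too short, which counts as a hit.

Let us add the electrons to the picture. The charges are IAO charges and the bond orders are of Wiberg's kind, in the IAO basis, at B3LYP-D3(BJ)/def2-SVP. We set H3 with a charge of 0.13 e at the reactant end of the path beside H3 with a charge of -0.01 e at the transition state. Across the ring we set H4 with a charge of 0.13 e at the reactant end of the path beside H4 with a charge of -0.01 e at the transition state. The carbons that carry these hydrogens show C3 with a charge of -0.14 e at the reactant end of the path and C3 with a charge of -0.09 e at the transition state, and on the other side C4 with a charge of -0.14 e at the reactant end of the path and C4 with a charge of -0.08 e at the transition state.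

For the bonds being broken and made, we read H3-C3 with a bond order of 0.48, C4-H4 with a bond order of 0.49 and H3-H4 with a bond order of 0.40. Inside the ring the saddle point has C3-C9 with a bond order of 1.22, C7-C4 with a bond order of 1.22 and C9-C7 with a bond order of 1.66.

How far has each of the three bonds come? H3-C3 has made 48% of its change in bond order, C4-H4 has made 48% of its change in bond order, and H3-H4 has made 40% of its change in bond order. Following the path itself, along the path H3-C3 and C4-H4 change together, and along the path H3-C3 and H3-H4 change together. In the motion across the saddle point, H3-H4 makes up 57% of the stretching of the three forming and breaking bonds in the imaginary mode, and H3-C3 makes up 21% of the stretching of the three forming and breaking bonds in the imaginary mode. Now we look at the saddle point as a whole: on average the three forming and breaking bonds stand at 45% of their change in bond order at the transition state. The blind forecast that the transition state would be central holds: this is a central transition state.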